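Two bonds have to be made in `CC[N:2]=[N+:7]=[N-:3].CS(=O)(=O)/[CH:1]=[CH:8]/C>>CC[N:2]1[N:7]=[N:3][C@H:8](C)[C@H:1]1S(C)(=O)=O`, N2-C1 and N3-C8, while C1-C8 and N2-N7 each drop to a single bond. As drawn, from left to right, this step is a 1,3-dipolar cycloaddition of an azide to an alkene.

The left side holds two molecules. One is ethyl azide, a chain of three nitrogens in which N2 bears the ethyl group, the middle atom N7 carries the formal positive charge and the terminal atom N3 carries the formal negative charge. The other is an alkene with its double bond between C1 and C8: C1 bears a methylsulfonyl group and C8 a methyl group, each carbon has one hydrogen, and the two groups are drawn trans across the double bond. No bond breaks outright in the drawing. The right side holds one molecule, a neutral five-membered ring, and round it run N2, N7, N3, C8 and C1. The new bond from the ethyl-bearing nitrogen goes to the sulfonyl-bearing carbon, and the new bond from the terminal nitrogen goes to the methyl-bearing carbon. The ring's one double bond lies between N7 and N3, and the formal charges of the azide are gone. In the product as drawn, C1 and C8 are both stereocentres with a defined configuration.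

Energies, geometries and harmonic frequencies alike come from B3LYP-D3(BJ)/def2-SVP, gas phase; in this class two molecules become one; the two reaction energies told here are taken between the separate, relaxed molecules of the two sides, as the product side's energy less the reactant side's. This step's reaction energy is -33.3 kcal/mol in electronic energy and -29.5 kcal/mol with zero-point energy: a correction of +3.8 kcal/mol. Zero-point energy is what vibrations hold even at absolute zero; two molecules end as one, so free motion has turned into further vibrations, and the product side holds more zero-point energy. Across all classes, over 22,029 computed steps in which two molecules become one (none larger than 28 non-hydrogen atoms), around a median of +4.5 kcal/mol, four in five of the corrections lie from +3.4 kcal/mol to +5.6 kcal/mol; where no class is known, add 4.5 kcal/mol to the electronic reaction energy and keep a margin of 1.1 kcal/mol. That count is mostly of cycloadditions, though, and a whole class of any kind can lie outside its margin. +4.0 kcal/mol is the median correction of 636 counted steps of this one class; four in five of them lie from +3.6 kcal/mol to +4.5 kcal/mol; the step told here stands inside that range. The reaction energy with zero-point energy of a further step of this class is estimated by its electronic reaction energy plus 4.0 kcal/mol, the margin being 0.5 kcal/mol, as far as that range reaches from the median; the two margins come from how far the corrections scatter; the error of the level itself is in neither. On this step the coarser rule gives -28.8 kcal/mol against -29.5 kcal/mol computed: 0.7 kcal/mol apart, inside the coarser rule's margin of 1.1 kcal/mol. By the class's rule the estimate is -33.3 kcal/mol plus 4.0 kcal/mol, or -29.3 kcal/mol: a gap of 0.2 kcal/mol to the computed -29.5 kcal/mol, inside that rule's margin of 0.5 kcal/mol; the nearer estimate is the class's.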